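`C1CC1[C:2]([CH:1]=[CH2:6])=[CH2:7].O=C[C:4](Br)=[CH2:9]`

Two new single bonds have to be made, C6-C4 and C7-C9, between the diene `C1CC1[C:2]([CH:1]=[CH2:6])=[CH2:7]` and the alkene `O=C[C:4](Br)=[CH2:9]`. C6 and C7 are the two methylene ends of the diene; C2 carries the cyclopropyl group. In the alkene, C4 bears both the bromine atom and the aldehyde group, while C9 is an unsubstituted methylene. No bond is broken outright. C6-C1 drops to a single bond, C2-C7 drops to a single bond, C4-C9 drops to a single bond, and C1-C2 rises to a double bond. The product is the cyclohexene `O=C[C@@:4]1(Br)[CH2:6][CH:1]=[C:2](C2CC2)[CH2:7][CH2:9]1`, in which C4 has become a stereocentre. At the transition state the reacting atoms form a ring of six atoms, with the diene s-cis and the approach endo.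

How high is this saddle point, and how does the answer depend on the kind of energy in which it is quoted? A convention comes before any value: what follows is electronic energy at ωB97M-V/def2-TZVP on geometries from B3LYP-D3(BJ)/def2-SVP in the gas phase wherever nothing else is named, with each barrier counted from the separated molecules. In that convention the calculation finds a 12.2 kcal/mol barrier in electronic energy above the separated molecules at ωB97M-V/def2-TZVP//B3LYP-D3(BJ)/def2-SVP in the gas phase.

What does each thermal correction do to this value? The vibrational ground state comes next: going from electronic energy to electronic energy with zero-point energy at B3LYP-D3(BJ)/def2-SVP in the gas phase raises the barrier, counted from the separated molecules, by 1.7 kcal/mol. With that correction included, the saddle point shows a 14.0 kcal/mol barrier in electronic energy with zero-point energy above the separated molecules at ωB97M-V/def2-TZVP//B3LYP-D3(BJ)/def2-SVP in the gas phase. For the enthalpy, going from electronic energy to enthalpy at B3LYP-D3(BJ)/def2-SVP in the gas phase raises the barrier, counted from the separated molecules, by 1.2 kcal/mol. The computed result is then a 13.4 kcal/mol barrier in enthalpy above the separated molecules at ωB97M-V/def2-TZVP//B3LYP-D3(BJ)/def2-SVP in the gas phase.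

The step to free energy is taken with all vibrations treated as harmonic, and going from electronic energy to free energy (harmonic, 1 atm) at B3LYP-D3(BJ)/def2-SVP in the gas phase raises the barrier, counted from the separated molecules, by 15.1 kcal/mol. This corresponds to a 27.3 kcal/mol barrier in free energy (harmonic, 1 atm) above the separated molecules at ωB97M-V/def2-TZVP//B3LYP-D3(BJ)/def2-SVP in the gas phase. How are the softest vibrations of the saddle point to be handled? With the alternative treatment, the same saddle point has a 28.0 kcal/mol barrier in free energy (low modes after Grimme, 1 atm) above the separated molecules at ωB97M-V/def2-TZVP//B3LYP-D3(BJ)/def2-SVP in the gas phase.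

One choice remains, the standard state. The standard state of a free energy for dissolved species is a fixed reference concentration of one mole per litre for every species, in place of the reference pressure of an ideal gas. With harmonic modes and that reference, the optimised structures yield a 25.4 kcal/mol barrier in free energy (harmonic, 1 M) above the separated molecules at ωB97M-V/def2-TZVP//B3LYP-D3(BJ)/def2-SVP in the gas phase. With both changes applied, the quoted value becomes a 26.1 kcal/mol barrier in free energy (low modes after Grimme, 1 M) above the separated molecules at ωB97M-V/def2-TZVP//B3LYP-D3(BJ)/def2-SVP in the gas phase.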